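`CC(C)(C)[N+:7](=[CH2:2])[O-:6].C[C:4]#[CH:9]>>CC(C)(C)[N:7]1[CH2:2][CH:9]=[C:4](C)[O:6]1`

`CC(C)(C)[N+:7](=[CH2:2])[O-:6].Cl[C:4]#[CH:9]>>CC(C)(C)[N:7]1[CH2:2][CH:9]=[C:4](Cl)[O:6]1`

One class holds both reactions shown: taken from left to right as drawn, either one is a 1,3-dipolar cycloaddition of a nitrone to an alkyne.

The methyl member and the chloro member differ by a single change, the group on C4: a methyl group in the one, a chloro group in the other. The left-hand side of each reaction holds two separate molecules. One is the same nitrone in both, with a tert-butyl group on N7, a C2-N7 double bond, a positive formal charge on N7 and a negative formal charge on O6. The other is a terminal alkyne, whose triple bond joins C4 to C9, with hydrogen on C9. The right-hand side of each reaction holds one molecule without formal charges, built on a ring of five atoms: N7, C2, C9, C4 and O6. Two bonds are new on the right-hand side, C2-C9 and O6-C4. No drawn bond is gone: C2-N7 drops to a single bond, and C9-C4, a triple bond on the left-hand side, is a double bond on the right-hand side. The changed group sits directly on C4, an atom whose bonds change, on both sides: on an alkyne carbon on the left-hand side, and on a ring carbon bonded to O6 and C9 on the right-hand side.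

The level B3LYP-D3(BJ)/def2-SVP and the gas phase are common to the four reaction energies; lower means further towards the negative; at 1.0 kcal/mol or less apart, two reaction energies are too close to call; the same structures, optimised at B3LYP-D3(BJ)/def2-SVP, are used for both kinds of energy, and the harmonic frequencies come from that level; one definition serves both members: right-hand side less left-hand side, taken between the separate, relaxed molecules of the two sides; free energy is meant at 298.15 K, with each molecule as an ideal gas at 1 atm; both reactions join two molecules into one; the entropy lost with the free motion of two molecules enters only the free energy, with a plus sign. In electronic energy the reaction energy of the methyl member is -49.6 kcal/mol and that of the chloro member -54.0 kcal/mol, so that the chloro member lies 4.4 kcal/mol lower. In free energy, -33.9 kcal/mol is computed as the reaction energy of the methyl member, -38.9 kcal/mol as that of the chloro member: a difference of 5.0 kcal/mol, and the chloro member lies lower. Run the chloro member's reaction forwards and the methyl member's backwards, on paper: the energy of that exchange is the chloro member's reaction energy less the methyl member's. The step from electronic energy to free energy changes the reaction energy of the methyl member by +15.7 kcal/mol and that of the chloro member by +15.1 kcal/mol; with its sign, the difference is -4.4 kcal/mol before and -5.0 kcal/mol after the change, 0.6 kcal/mol apart. In this class, where 299 pairs of 305 reactions are counted, the median shift of a reaction energy is 16.8 kcal/mol in size, the median change of a difference 0.5 kcal/mol; eight in ten differences change by 1.1 kcal/mol or less; 191 pairs can be ranked in electronic energy, and in free energy the ranking is unchanged in 175, reversed in none and lost, as too close, in 16; this pair is part of that count. For one more pair from the class, the difference in electronic energy is kept as the estimate in free energy, with 1.1 kcal/mol either way covering eight cases out of ten; the lower member stays the lower in 175 of 191 pairs that can be ranked; one reaction energy alone shifts by 16.8 kcal/mol in the median, at least double the 0.5 kcal/mol of a difference; the accuracy of the harmonic treatment is not what these counts test. This pair's own difference changes by 0.6 kcal/mol between the two settings, within the rule's 1.1 kcal/mol; the chloro member stays the lower member, in electronic energy and in free energy.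

How often such an estimate holds was counted on some computed cases of the class; for further cases it may hold less often.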